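`C[Si](C)(C)C[n:7]1[n:2][n:3][c:6](C)[n:4]1`

Two bonds have to break, C6-N3 and N7-N2, and between atoms that start apart no new bond forms. The reactant, `Cc1nnn(C[Si](C)(C)C)n1`, is a five-membered ring of four nitrogen atoms and one carbon atom. Written with labels it is `C[Si](C)(C)C[n:7]1[n:2][n:3][c:6](C)[n:4]1`. Going round the ring from the substituted nitrogen, the atoms run N7, N2, N3, C6, N4, and N4 closes the ring back onto N7. Two groups hang on this ring. N7 bears a methylene group, and that methylene carries a trimethylsilyl group, so one carbon stands between the ring and the silicon. C6 bears a plain methyl group. N2, N3 and N4 carry no substituent. The two substituted ring atoms are not neighbours: N4 stands between them.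

Cutting the two bonds divides the ring into two parts. N2 and N3, the adjacent pair with no groups on them, leave as a molecule of dinitrogen, `N#N`, drawn with a triple bond between them. The other three ring atoms stay in one chain, N7, N4, C6, and the link between N7 and N4 is present on both sides of the arrow. That chain is the second product, `C[C:6]#[N+:4][N-:7]C[Si](C)(C)C`. In it C6-N4 is drawn as a triple bond, N4 carries a formal positive charge and N7 a formal negative charge, and the molecule as a whole is neutral. The methyl group remains on C6, at one end of the chain, and the trimethylsilylmethyl group remains on N7, at the other end, with N4 in the middle. The full change, with all its labels, is `C[Si](C)(C)C[n:7]1[n:2][n:3][c:6](C)[n:4]1>>C[Si](C)(C)C[N-:7][N+:4]#[C:6]C.[N:3]#[N:2]`.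

As drawn, this reaction is a loss of dinitrogen from a 2,5-disubstituted tetrazole to a nitrile imine; a card of that class is counted over 39 such reactions that we have computed ourselves, each with a path that joins its two ends; all of them have an acceptor group, an alkyl group or a substituted alkyl group as their varied group. At ωB97M-V/def2-TZVP//B3LYP-D3(BJ)/def2-SVP in the gas phase, all energies are electronic; a barrier counts from the minimum at the reactant end of the path. The card's median barrier is 51.5 kcal/mol, and eight of ten of its barriers lie between 45.7 kcal/mol and 52.9 kcal/mol. The card's test on itself: each member is left out in turn and given the median of the others; the mean absolute error is 2.3 kcal/mol, and 79% of the estimates lie within two kcal/mol. The card's estimate for this reaction, made without it, comes to 51.4 kcal/mol. Computed for this reaction itself, the barrier is 52.2 kcal/mol. That lies inside the span of the card's middle eight tenths. The estimate missed by 0.8 kcal/mol, too low; that is smaller than the card's mean error of 2.3 kcal/mol. At the saddle point, for C6-N3 the card's middle eight tenths run from 1.78 Å to 1.83 Å, the card's estimate is 1.81 Å, the calculated length 1.83 Å; for N7-N2 the card's middle eight tenths run from 2.13 Å to 2.26 Å, the card's estimate is 2.16 Å, the calculated length 2.14 Å. The saddle point is late, judged by how far the bond changes have come.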